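I start with what is drawn. One partner is the imine `[H]/[N:5]=[CH:3]\C`. Its carbon C3 carries a methyl group and the hydrogen H3, and it is doubly bonded to N5, which bears a hydrogen of its own. The other partner is the alkene `N/[CH:2]=[CH:1]\O`. C2 carries an amino group, C1 carries a hydroxyl group, and the two carbons are drawn with a double bond between them.

Now the product, `C/[C-:3]=[NH+:5]/[CH:2](N)[CH2:1]O`. N5 is attached to C2, and N5 is drawn with a positive formal charge. C3 has given up H3 and is drawn with a negative formal charge. The former H3 sits on C1.

I list the changes. H3-C1 forms. N5-C2 forms. C3-H3 breaks. C1-C2 drops to a single bond. I count the reacting atoms: C1, C2, N5, C3, H3. They make a ring of five atoms at the transition state.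

My questions are these. Do the hydrogen transfer and the nitrogen-carbon bond change in one go, or one after the other? Where on the path does the transition state lie? How high is the barrier?

I need conventions before any number. For the bonds, the bond orders are of Wiberg's kind, in the IAO basis. For the energies, what follows is electronic energy at B3LYP-D3(BJ)/def2-SVP in the gas phase wherever nothing else is named, with each barrier counted from the complex of the two partners.

I walk the path from the reactant end. I stop at a point where H3 stands between its two carbons, and I look at both of its distances and at the gap from N5 to C2. The calculation gives this much: 25% into the stretch of the path in which the bonds change, the electronic energy at B3LYP-D3(BJ)/def2-SVP in the gas phase stands at 45.6 kcal/mol above the complex of the two partners; H3-C1 is 1.43 Å long (bond order 0.38), N5-C2 is 2.25 Å long (0.20), C3-H3 is 1.40 Å long (0.53).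

Where is the top? In the calculation, the transition state lies at 32% of the stretch of the path in which the bonds change. Is there a second stage behind it? By the calculation, the path has a single stage.

Next I look at the nitrogen end. What does the contact between N5 and C2 look like further on, and where is H3 by then? I pick a point on the product side of the top. There the calculation finds the following: 74% into the stretch of the path in which the bonds change, the electronic energy at B3LYP-D3(BJ)/def2-SVP in the gas phase stands at 36.8 kcal/mol above the complex of the two partners; H3-C1 is 1.12 Å long (bond order 0.86), N5-C2 is 1.83 Å long (0.65), C3-H3 is 2.02 Å long (0.08).

Now the sequence. For the new bond to hydrogen, the calculation says that along the path H3-C1 changes before N5-C2. For the old bond to hydrogen, it says that along the path C3-H3 changes before N5-C2.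

That leaves the height. The path's own level yields a barrier of 47.9 kcal/mol in electronic energy above the complex of the two partners at B3LYP-D3(BJ)/def2-SVP in the gas phase. A second energy on the same geometry yields a barrier of 53.6 kcal/mol in electronic energy above the complex of the two partners at ωB97M-V/def2-TZVP//B3LYP-D3(BJ)/def2-SVP in the gas phase.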